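Question: how does the four-membered ring of `C[CH:3]1[O:9][CH2:1][NH:6]1` come apart into `CC=O` and `C=N`, in what sequence do its bonds change, and how high is the barrier?

Start with the drawn structure. The ring holds four atoms: C3, O9, C1 and N6. C3 carries a methyl group and one hydrogen, and it is bonded to both heteroatoms. C1 is a methylene carbon, also bonded to both heteroatoms. N6 bears one hydrogen, and O9 has only its two ring bonds. On the way to the products, C3-N6 breaks and C1-O9 breaks. C3-O9 rises to a double bond and becomes the carbonyl group of the aldehyde. C1-N6 rises to a double bond and becomes the imine. The whole change is `C[CH:3]1[O:9][CH2:1][NH:6]1>>C[CH:3]=[O:9].[NH:6]=[CH2:1]`, and at the saddle point the reacting atoms form a ring of four.

What would one expect from these structures alone? The forecaster reasoned that an evenly shared cleavage of both bonds should be disfavoured in so small a ring, so that one bond would stretch well in advance of the other. The forecaster argued that C1-O9 should go first, because the lone pair on N6 could support the positive character growing at C1, while O9 would carry the negative character comfortably. The forecaster thought the opposite sequence should be harder, since nitrogen would have to carry the negative character. The forecaster pictured the path as running in two stages, with C3-N6 expected to give way only once the ring had hinged open. The forecaster judged that the transition state should be central, because both bonds would have to be close to broken before the two new double bonds could pay back. For the barrier, the forecaster expected ring opening and heteroatom support to place it under that of an all-carbon ring of the same size.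

Now the path itself, from the reactant end. Two conventions come in front of the numbers: what follows is electronic energy at B3LYP-D3(BJ)/def2-SVP in the gas phase wherever nothing else is named, with each barrier counted from the minimum at the reactant end of the path. Further, the bond orders are of Wiberg's kind, in the IAO basis.

Look at the two ring bonds near the start of the stretch: at 2% of the stretch of the path in which the bonds change the electronic energy at B3LYP-D3(BJ)/def2-SVP in the gas phase is 19.9 kcal/mol above the minimum at the reactant end of the path, with C3-N6 at 1.47 Å (bond order 0.97), C1-O9 at 1.73 Å (0.85).

Where does the top of the profile lie? In the computed path, the transition state comes at 26% of the stretch of the path in which the bonds change. The top of the path stands for a barrier in electronic energy above the minimum at the reactant end of the path at B3LYP-D3(BJ)/def2-SVP in the gas phase that comes to 42.5 kcal/mol. On the same geometries, the second level gives a barrier in electronic energy above the minimum at the reactant end of the path at ωB97M-V/def2-TZVP//B3LYP-D3(BJ)/def2-SVP in the gas phase that comes to 45.8 kcal/mol. As to the height, the blind forecast of 38.0 kcal/mol for the barrier in electronic energy above the minimum at the reactant end of the path at B3LYP-D3(BJ)/def2-SVP in the gas phase lies 4.5 kcal/mol under the calculated value. The blind forecast that the transition state would be central does not hold: judged by how far the bond changes have come, the transition state is early.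

Beyond the saddle point the thing to watch is the bond between C3 and N6, and what remains between C1 and O9: at 49% of the stretch of the path in which the bonds change the electronic energy at B3LYP-D3(BJ)/def2-SVP in the gas phase is 22.8 kcal/mol above the minimum at the reactant end of the path, with C3-N6 at 1.64 Å (bond order 0.63), C1-O9 at 2.35 Å (0.11).

Which of the two bonds changes when? C1-O9 is half changed at 24% of the stretch of the path in which the bonds change, and C3-N6 is half changed at 61% of that stretch. Concerning the sequence, the blind forecast that C1-O9 would change before C3-N6 along the path holds: along the path C1-O9 changes before C3-N6. On the number of stages in the path, the forecast that the path would run in two stages does not hold: along the path the bonds change in one stage.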